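`O=C[c:1]1[nH]cn[cH:8]1`

Bonds to track in this step: C8-H8 breaks and C1-H8 forms, and that is the whole list of bonds made and broken. H8 hops from one ring carbon to the neighbouring one.

The starting material is `O=C[c:1]1[nH]cn[cH:8]1`, a five-membered ring with two nitrogen atoms. C1 carries the aldehyde group and sits next to the ring nitrogen that bears a hydrogen. C8 is the ring carbon next door, and it holds H8. In the product, `O=C[C@H:1]1NC=[N+]=[C-:8]1`, C1 has four substituents: the aldehyde carbon, the former H8, the ring nitrogen and C8. C8 is left with no hydrogen and is drawn with a negative formal charge, next to a nitrogen drawn with a positive one. The aldehyde group itself is drawn the same on both sides. At the saddle point the reacting atoms C1, H8 and C8 form a ring of three atoms, H8 bridging the two carbons.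

Note to self on how the geometries were obtained: the saddle point and the minima on both sides were optimised at B3LYP-D3(BJ)/def2-SVP, and every other level is a single point on those structures.

Questions I want answered. How high is the barrier for this shift of H8? What does the product cost against the reactant? And how does the number differ when the level is changed?

Convention before any energy: energies are given in electronic energy at B3LYP-D3(BJ)/def2-SVP in the gas phase, unless something else is named, and a barrier is counted from the minimum at the reactant end of the path.

For the geometry's own level the calculation finds an 88.5 kcal/mol barrier in electronic energy above the minimum at the reactant end of the path at B3LYP-D3(BJ)/def2-SVP in the gas phase. The product side comes with a reaction energy in electronic energy between the minima at the two ends of the path at B3LYP-D3(BJ)/def2-SVP in the gas phase that comes to 80.0 kcal/mol.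

Next, the level whose name differs only in the missing dispersion term. Here the step has an 88.6 kcal/mol barrier in electronic energy above the minimum at the reactant end of the path at B3LYP/def2-SVP//B3LYP-D3(BJ)/def2-SVP in the gas phase. As for the shift, in electronic energy in the gas phase, the change from B3LYP-D3(BJ)/def2-SVP to B3LYP/def2-SVP//B3LYP-D3(BJ)/def2-SVP moves the barrier, counted from the minimum at the reactant end of the path, by 0.1 kcal/mol, which counts as about the same. The single points at the two ends yield a reaction energy in electronic energy between the minima at the two ends of the path at B3LYP/def2-SVP//B3LYP-D3(BJ)/def2-SVP in the gas phase that comes to 80.4 kcal/mol.

Then the third level, with another functional and another basis set in its name. The computed result is an 85.3 kcal/mol barrier in electronic energy above the minimum at the reactant end of the path at M06-2X/def2-TZVP//B3LYP-D3(BJ)/def2-SVP in the gas phase. For reactant to product I get a reaction energy in electronic energy between the minima at the two ends of the path at M06-2X/def2-TZVP//B3LYP-D3(BJ)/def2-SVP in the gas phase that comes to 77.0 kcal/mol. Against the geometry's own level, in electronic energy in the gas phase, the change from B3LYP-D3(BJ)/def2-SVP to M06-2X/def2-TZVP//B3LYP-D3(BJ)/def2-SVP lowers the barrier, counted from the minimum at the reactant end of the path, by 3.3 kcal/mol.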